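`CCC(=O)[C@@H:3]1[CH2:1][C:8](OC)=[N:4]1`

A: C3 carries a propanoyl group, with the ketone carbon bonded directly to it, and C8 carries a methoxy group; C1 is a methylene with no substituent, and N4 bears nothing but its two ring bonds. The reaction as drawn is `CCC(=O)[C@@H:3]1[CH2:1][C:8](OC)=[N:4]1>>CCC(=O)/[CH:3]=[N:4]/[C:8](OC)=[CH2:1]`.

B: What is the skeleton on the left?

A: A four-membered ring of three carbons and one nitrogen, with one double bond in it, at the carbon that holds the methoxy group.

B: And on the right?

A: An open chain. Its atoms run from the methylene carbon C1 through C8 and N4 to C3, with a double bond between C1 and C8 and another between N4 and C3. The ketone carbon stays attached to C3.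

B: Which bond has to go?

A: C1 and C3 are bonded in the reactant and have no bond in the product, so C1-C3 breaks. That is the one bond lost, none forms, and the ring opens there.

B: The rest is bond order, then?

A: Yes. C1-C8 rises to a double bond. N4-C3 rises to a double bond. C8-N4 drops to a single bond.

B: Do the substituents take part?

A: As drawn, the propanoyl and methoxy groups keep all their bonds, and nothing inside them appears among the changes.

B: And C3 itself?

A: C3 is a stereocentre in the reactant. In the product it has a double bond to N4, one hydrogen and the ketone carbon, and the product has no stereocentre.

B: What shape does the calculation give the transition state?

A: Its propanoyl carbonyl group is s-trans to the forming N4-C3 double bond.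

B: No structure was relaxed in a solvent: each number there rests on single points at the gas-phase geometries and is set against the gas phase; energies are electronic, at B3LYP-D3(BJ)/def2-SVP, the barrier counted from the minimum at the reactant end of the path; 0.5 kcal/mol or less counts as about the same.

A: For this ring opening the calculation finds a barrier of 33.5 kcal/mol in the gas phase.

B: For acetonitrile, the conductor-like model raises the barrier by 1.1 kcal/mol; SMD raises it by 2.0 kcal/mol.

A: For toluene, the conductor-like model raises the barrier by 0.6 kcal/mol; SMD raises it by 1.2 kcal/mol.

B: Acetonitrile and toluene leave the barrier about where the other does, 0.5 kcal/mol apart, both in the conductor-like model.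

A: By charge is meant the IAO charge.

B: The labelled atoms are C1, the methylene carbon, C3, the carbon with the propanoyl group, N4, the ring nitrogen, and C8, the carbon with the methoxy group; at them C1-C3 breaks, C1-C8 rises to a double bond, N4-C3 rises to a double bond, and C8-N4 drops to a single bond.

A: The labelled atoms bear about as much charge, whatever its sign, at the transition state as at the reactant end of the path.

B: Take 100 steps computed alike whose labelled atoms bear about as much charge, signs aside, at the transition state: acetonitrile in the conductor-like model lowers the barrier in 51 of them, leaves it about the same in 33 and raises it in 16; this step is among the 16 with the higher barrier; in SMD acetonitrile raises this step's barrier.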